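Notes for later, on this step: `CC(C)(C#N)[S:1]C.C[C:3](=[O:2])[O:9][OH:5]>>CC(C)(C#N)[S@@:1](C)=[O:5].C[C:3]([OH:2])=[O:9]`.

The forecaster pictured the sulfur lone pair attacking O5 of the peracid, with oxygen passing across to the sulfide. It reasoned that O5-O9 would break and that H5 would shift from O5 to O2, so that the leaving part should come away directly as the neutral acid.

As drawn, from left to right, this step is an oxidation of a sulfide or thiophene at sulfur by a peracid. The barrier is computed for the neutral sulfide and the neutral peracid in the gas phase, so it gives no rate, and this step alone does not show how a sulfide compares with its sulfoxide.

Reading the drawing: S1 carries a methyl group and a tertiary carbon, and that carbon bears two further methyl groups and the cyano group. On the other side, C3 carries a methyl group, a double bond to O2 and a single bond to O9, and O9 is joined to O5, which carries H5. As drawn, S1-O5 and H5-O2 form, while O5-H5 and O5-O9 break. C3-O2 drops to a single bond and O9-C3 rises to a double bond.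

The forecaster reasoned that the cyano group would pull on the sulfur lone pair, so the barrier should sit above that of a simple sulfide. It judged that the weak oxygen-oxygen bond of the peracid would keep that barrier in check. The forecaster thought the saddle point would be a matter of the peroxide bond stretching and sulfur closing in. It expected the proton to stay on O5 until O5-O9 was mostly gone, so O5-H5 should be stretched only slightly. S1-O5 should be short of its final length yet clear of the separation in the reactants. The forecaster concluded that the transition state would be central, about midway between the complex and the products.

Now the calculation, starting with who is who. Partner A is `C[S:1]C(C)(C)C#N`, which bears S1, and partner B is `C[C:3](=[O:2])[O:9][OH:5]`, which bears O2, C3, O5, H5 and O9. Unless the sentence names something else, read every energy as electronic energy at ωB97M-V/def2-TZVP on geometries from B3LYP-D3(BJ)/def2-SVP in the gas phase and every barrier as measured from the complex of the two partners.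

Two pairings of frontier orbitals are worth writing down. The calculation places the HOMO of partner A at -6.5 eV at B3LYP-D3(BJ)/def2-SVP and the LUMO of partner B at -0.4 eV at B3LYP-D3(BJ)/def2-SVP. For the other pairing it places the HOMO of partner B at -7.8 eV at B3LYP-D3(BJ)/def2-SVP and the LUMO of partner A at -0.1 eV at B3LYP-D3(BJ)/def2-SVP. The gap from the HOMO of partner A to the LUMO of partner B at B3LYP-D3(BJ)/def2-SVP, 6.1 eV, is smaller than the gap from the HOMO of partner B to the LUMO of partner A at B3LYP-D3(BJ)/def2-SVP, 7.7 eV.

Energy next, starting with what each partner pays on the way to the saddle point. The 1.1 kcal/mol of electronic energy to distort partner A, the 26.1 kcal/mol of electronic energy to distort partner B and the electronic interaction energy of -23.0 kcal/mol between them add up to the barrier of 4.2 kcal/mol in electronic energy above the separated molecules at B3LYP-D3(BJ)/def2-SVP in the gas phase. The step itself faces a barrier that comes to 22.0 kcal/mol in electronic energy above the complex of the two partners at ωB97M-V/def2-TZVP//B3LYP-D3(BJ)/def2-SVP in the gas phase. The blind forecast of 16.5 kcal/mol for the barrier in electronic energy above the complex of the two partners at ωB97M-V/def2-TZVP//B3LYP-D3(BJ)/def2-SVP in the gas phase turned out 5.5 kcal/mol too low. Over the whole step, the calculation arrives at a reaction energy of -49.7 kcal/mol in electronic energy between the minima at the two ends of the path at ωB97M-V/def2-TZVP//B3LYP-D3(BJ)/def2-SVP in the gas phase.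

Now the geometry along the path, bond by bond. The new sulfur-oxygen link comes with an S1-O5 distance of 1.53 Å at the product end of the path and an S1-O5 distance of 2.15 Å at the transition state. The forecast of 2.05 Å for S1-O5 turned out 0.10 Å too short, which counts as a hit. The bond from O5 to the proton begins with an O5-H5 distance of 0.99 Å at the reactant end of the path and stands at an O5-H5 distance of 1.01 Å at the transition state. The forecast of 1.02 Å for O5-H5 turned out 0.01 Å too long, which counts as a hit. The peroxide bond goes from an O5-O9 distance of 1.43 Å at the reactant end of the path to an O5-O9 distance of 1.83 Å at the transition state. The proton's destination is O2, with an H5-O2 distance of 1.65 Å and an H5-O2 distance of 1.00 Å at the product end of the path.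

The bond orders are of Wiberg's kind, in the IAO basis and the charges are IAO charges, at B3LYP-D3(BJ)/def2-SVP. On charge, partner A has given up 0.43 e of charge at the transition state, and partner B has taken up 0.43 e of charge at the transition state. Atom by atom, the calculation has S1 with a charge of 0.12 e at the reactant end of the path and S1 with a charge of 0.42 e at the transition state. At the oxygen that leaves with the acid, the optimised structures show O9 with a charge of -0.17 e at the reactant end of the path and O9 with a charge of -0.34 e at the transition state.

How far each bond has come is the last question for these notes. Along the path the bonds change in one stage. As for the sequence, along the path O5-O9 changes before O5-H5, and along the path O5-H5 lags behind S1-O5. O5-O9 has made 48% of its change in bond order at the transition state, and S1-O5 has made 36% of its change in bond order. H5-O2 has made 19% of its change in bond order, and O5-H5 has made 6% of its change in bond order. The four forming and breaking bonds have made 27% of their change in bond order on average. The blind forecast that the transition state would be central does not hold: the saddle point is early.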